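`[CH:9]#[N+:5][NH-:8].CC(=O)[C:7](C)=[CH2:3]`

Which bonds have to be made and broken between C9, N8, C7 and C3 in `[CH:9]#[N+:5][NH-:8].CC(=O)[C:7](C)=[CH2:3]>>CC(=O)[C@@:7]1(C)[CH:9]=[N:5][NH:8][CH2:3]1`?

The step drawn here, read from left to right, is a 1,3-dipolar cycloaddition of a nitrile imine to an alkene.

What is the nitrile imine? In `[CH:9]#[N+:5][NH-:8]` three heavy atoms stand in a chain. C9 carries one hydrogen and a triple bond to N5. N5 bears the formal positive charge and is bonded to N8, which carries one hydrogen and the formal negative charge. Both ends of the chain carry hydrogen and no other substituent.

What is the alkene? In `CC(=O)[C:7](C)=[CH2:3]` the double bond joins C3 to C7. C3 is a methylene end with two hydrogens. C7 carries no hydrogen: its two substituents are a methyl group and an acetyl group, whose ketone carbon is bonded directly to C7.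

Which atoms of the two molecules meet? The carbon end of the chain meets the substituted alkene carbon, and C9-C7 is a new bond. The nitrogen end meets the methylene end, and N8-C3 is a new bond. Two bonds form in this way, one at each end of the chain.

What becomes of the multiple bonds? Nothing is broken outright. C7-C3 drops to a single bond, and C9-N5 drops to a double bond.

What is new in the product? `CC(=O)[C@@:7]1(C)[CH:9]=[N:5][NH:8][CH2:3]1` holds a five-membered ring of C7, C9, N5, N8 and C3, and its drawing has no formal charges. C9 bears one hydrogen and the ring double bond to N5, N8 bears its hydrogen, and C7 is now a stereocentre, drawn as one configuration, with four different substituents.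

Both barriers count from the separated molecules, at B3LYP-D3(BJ)/def2-SVP in the gas phase, with geometries and harmonic frequencies of that level; in this class two molecules meet at the saddle point.

Zero-point energy is what a molecule's vibrations keep at absolute zero; a barrier takes in its change from starting point to saddle point.

In electronic energy 2.7 kcal/mol, with zero-point energy 4.1 kcal/mol: this reaction's correction comes to +1.4 kcal/mol.

176 reactions counted for the class: a median correction of +1.4 kcal/mol, four in five between +0.8 kcal/mol and +1.6 kcal/mol.

What to try on a further reaction of the class: add 1.4 kcal/mol, allow a margin of 0.6 kcal/mol; at least four cases in five stayed inside that.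

For this reaction the sum is 4.1 kcal/mol, the computed barrier 4.1 kcal/mol: a gap of 0.0 kcal/mol, inside the margin.

How often such an estimate holds was counted on some computed cases of the class; for further cases it may hold less often.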